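`C[C:2](C)=[S+:8][O-:7].O=[N+]([O-])c1ccc([C:4]#[CH:9])cc1>>C[C:2]1(C)[S:8][O:7][C:4](c2ccc([N+](=O)[O-])cc2)=[CH:9]1`

`C[C:2](C)=[S+:8][O-:7].FC(F)[C:4]#[CH:9]>>C[C:2]1(C)[S:8][O:7][C:4](C(F)F)=[CH:9]1`

Each of the two reactions drawn here, read from left to right, is a 1,3-dipolar cycloaddition of a sulfine (a thiocarbonyl oxide) to an alkyne.

One change between the two drawings: the group on C4, a 4-nitrophenyl group in the 4-nitrophenyl member and a difluoromethyl group in the difluoromethyl member. The sulfine is the same molecule in both. C2 carries two methyl groups and is double-bonded to S8; S8 has the formal plus charge, and O7, singly bonded to S8, has the formal minus charge. Each alkyne is terminal: C9 bears a hydrogen, C4 bears the varied group, and C9-C4 is a triple bond. In the 4-nitrophenyl member that group is a benzene ring attached to C4 through one ring carbon, with a nitro group on the ring carbon opposite. In the difluoromethyl member it is a single carbon holding two fluorines and one hydrogen.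

Two bonds form in both members: C2-C9 and O7-C4. No bond breaks as drawn. C2-S8 drops to a single bond and C9-C4 drops to a double bond, and the formal charges on S8 and O7 are gone. The varied group stands directly on a reacting atom: C4 is one end of the new O7-C4 bond. Each product is a neutral five-membered ring, running C2, S8, O7, C4, C9, with one sulfur, one oxygen and three carbons. C2 keeps both methyl groups, C9 keeps its hydrogen, and C4 keeps the varied group: `CC1(C)C=C(c2ccc([N+](=O)[O-])cc2)OS1` for the 4-nitrophenyl member, `CC1(C)C=C(C(F)F)OS1` for the difluoromethyl member.

The barriers are given in electronic energy, in the gas phase; at 1.0 kcal/mol or less a gap counts as too close to call; each structure is the one optimised at B3LYP-D3(BJ)/def2-SVP, whatever the level of its energy; the two barriers have the same kind of zero: the separated molecules.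

At M06-2X/def2-TZVP, the 4-nitrophenyl member has a barrier of 22.9 kcal/mol and the difluoromethyl member one of 21.5 kcal/mol; the gap is 1.4 kcal/mol, and the lower barrier is the difluoromethyl member's.

The 4-nitrophenyl member's barrier stands at 22.8 kcal/mol and the difluoromethyl member's at 21.0 kcal/mol at ωB97M-V/def2-TZVP, a gap of 1.8 kcal/mol with the difluoromethyl member as the lower.

The change from M06-2X/def2-TZVP to ωB97M-V/def2-TZVP moves the 4-nitrophenyl member's barrier by -0.1 kcal/mol and the difluoromethyl member's by -0.5 kcal/mol; the gap between the two, counted as the difluoromethyl member's barrier less the 4-nitrophenyl member's, changes from -1.4 kcal/mol to -1.8 kcal/mol, by 0.4 kcal/mol.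

Taking the counted pairs of the class together, 566 pairs of 461 reactions, barriers move by 0.6 kcal/mol in the median, gaps by 0.2 kcal/mol, each taken without its sign; in eight of ten pairs the gap moves by 0.5 kcal/mol at most; where the gap is called at M06-2X/def2-TZVP, in 259 pairs, the order holds at ωB97M-V/def2-TZVP in 251, turns in none and is too close to call in 8; this pair is one of those counted.

Should a further pair of this class come up, the gap at ωB97M-V/def2-TZVP is usually found within 0.5 kcal/mol of the gap at M06-2X/def2-TZVP; against a gap's 0.2 kcal/mol, a barrier's own median move is 0.6 kcal/mol: twice as much or more; how true either level is lies outside these numbers.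

For this pair the gap's move is 0.4 kcal/mol: within the 0.5 kcal/mol that covers eight cases of ten; the difluoromethyl member has the lower barrier at M06-2X/def2-TZVP and at ωB97M-V/def2-TZVP alike: the order holds.

How often such an estimate holds was counted on some computed cases of the class; for further cases it may hold less often.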